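The nitrile oxide `Fc1cccc([C:7]#[N+:8][O-:4])c1` bears an aryl group on C7, and a fluorine stands on that aryl ring meta to the ring carbon bonded to C7. The alkyne `C[C:2]#[C:6]Br` has a methyl group on C2 and a bromine on C6, and neither alkyne carbon bears hydrogen. The reaction as drawn is `Fc1cccc([C:7]#[N+:8][O-:4])c1.C[C:2]#[C:6]Br>>C[c:2]1[c:7](-c2cccc(F)c2)[n:8][o:4][c:6]1Br`. As drawn, from left to right, this step is a 1,3-dipolar cycloaddition of a nitrile oxide to an alkyne. In the nitrile oxide, C7 is triply bonded to N8, which carries the formal positive charge, and N8 is bonded to O4, which carries the formal negative charge. Two bonds form, C7-C2 and O4-C6. The new C7-C2 bond joins the aryl-bearing carbon to the methyl-bearing carbon, and the new O4-C6 bond places oxygen and bromine on the same carbon. The product `C[c:2]1[c:7](-c2cccc(F)c2)[n:8][o:4][c:6]1Br` is a five-membered ring with the atom sequence O4, N8, C7, C2, C6. C7-N8 and C2-C6, each triple in its reactant, become bonds of this ring. Nothing was optimised in a solvent model: the gas-phase geometries are kept, and the energy in such a model is computed on them as they are; a barrier is counted from the separated molecules; barriers are told in electronic energy, at B3LYP-D3(BJ)/def2-SVP. From the gas phase to a conductor-like polarizable continuum model of toluene this step's barrier goes from 14.5 kcal/mol to 15.0 kcal/mol; that makes a shift of +0.5 kcal/mol. Across the 285 steps counted in this class, the same change of medium shifts the barrier by +1.1 kcal/mol in the median, and by +0.6 kcal/mol to +1.6 kcal/mol in eight of ten; this step belongs to those counted and lies below that span. With a further step of the class in view, the estimate of the barrier in the conductor-like model of toluene is the value in the gas phase plus 1.1 kcal/mol; the margin that goes with the estimate is 0.5 kcal/mol, the span's greatest distance from the median; the margin speaks of the shift alone and leaves open whether the continuum model is right. Taking this step as the case, 14.5 kcal/mol plus 1.1 kcal/mol is 15.6 kcal/mol, and the calculation in the conductor-like model of toluene has 15.0 kcal/mol; the two lie 0.6 kcal/mol apart, outside the margin; without the 1.1 kcal/mol of the rule the gap is 0.5 kcal/mol, the smaller of the two: here the 1.1 kcal/mol takes the estimate further off.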